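`C/[C:7](O)=[C:1](\O)C[C:9](=O)[OH:6]`

How far does the barrier for making C9-C1 and C7-O6 and breaking C9-O6 in `C/[C:7](O)=[C:1](\O)C[C:9](=O)[OH:6]>>C[C:7](O)([OH:6])[C:1]1(O)C[C:9]1=O` depend on the way it is calculated, and does this step go with its class?

In this step, as in every member of its class, a carbon-carbon bond forms, a carbon-oxygen bond forms, a carbon-oxygen bond breaks and a carbon-carbon double bond becomes a single bond; the members are steps that start from one molecule, all from a public data set and recomputed here. Membership goes by the changing bonds and by which of them share an atom, not by what else the molecule bears; the largest member has 10 non-hydrogen atoms.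

The reactant is an open-chain enediol that carries a carboxylic acid group. C7 bears a methyl group and a hydroxyl group, C1 bears a hydroxyl group and a methylene group, and a double bond joins C7 and C1. The methylene group links C1 to C9, the carbon of the acid group, which bears a carbonyl oxygen and the hydroxyl oxygen O6. C9-C1 forms between two atoms already joined through that methylene carbon. C9-O6 breaks, C7-O6 forms, and C1-C7 drops to a single bond. At the saddle point the reacting atoms C1, C7, O6 and C9 form a ring of four atoms. The product is a cyclopropanone: a new ring of three carbons, C1, the methylene carbon and C9, in which C9 keeps its carbonyl oxygen and C1 bears a hydroxyl group and C7. C7 now bears the methyl group and two hydroxyl groups, O6 among them.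

Gas phase, electronic energies, barriers from the minimum at the reactant end of the path; the geometries come from B3LYP-D3(BJ)/def2-SVP. -0.5 kcal/mol: by so much this step's barrier moves from B3LYP/def2-SVP, 80.9 kcal/mol, to B3LYP-D3(BJ)/def2-SVP, 80.4 kcal/mol. Of its class 125 steps are computed alike: for them that move has a median of -0.6 kcal/mol, and eight of ten lie between -1.5 kcal/mol and +0.1 kcal/mol: this step lies inside that span. Here the allowance outweighs the class's median move, -0.6 kcal/mol; for a next step computed alike expect the barrier at B3LYP-D3(BJ)/def2-SVP within 0.9 kcal/mol of its barrier at B3LYP/def2-SVP plus the class's median: eight of ten or more of the counted steps lay inside. Taken as it is, this step's barrier at B3LYP/def2-SVP misses the one at B3LYP-D3(BJ)/def2-SVP by 0.5 kcal/mol; with the median added it reads 80.3 kcal/mol and misses by 0.1 kcal/mol: within the allowance. This step is one of the 125 steps counted.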